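`CCOC(=O)c1ccc(-[c:6]2[n:1][n:2][n:5](C)[n:3]2)o1`

The tetrazole ring of the reactant runs C6, N1, N2, N5, N3. C6 carries the furan ring, and that furan bears the ethyl ester group; N5 carries a methyl group. The reaction as drawn is `CCOC(=O)c1ccc(-[c:6]2[n:1][n:2][n:5](C)[n:3]2)o1>>CCOC(=O)c1ccc([C:6]#[N+:3][N-:5]C)o1.[N:1]#[N:2]`. As drawn, from left to right, this step is a loss of dinitrogen from a 2,5-disubstituted tetrazole to a nitrile imine. C6-N1 and N5-N2 break, and N1 and N2 leave as dinitrogen. C6, N3 and N5 remain in the nitrile imine.

From the structures one would expect the tetrazole ring to resist loss of dinitrogen. The forecaster reasoned that the ring atoms would simply stretch apart and that the ring's stabilization would be lost before the triple bond of dinitrogen formed completely. The furan on C6 should spread the dipolar character of the developing nitrile imine and ease the barrier somewhat. The ester group was thought to help the carbon end of the dipole along the conjugated path. The methyl on N5 was expected to have a small effect. For the reaction energy, the forecaster reasoned that a stable ring would be traded for a high-energy dipole plus dinitrogen. The strong triple bond should compensate only partly for the two broken ring bonds and the lost ring stabilization, which would leave the electronic energy clearly uphill.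

What follows is electronic energy at ωB97M-V/def2-TZVP on geometries from B3LYP-D3(BJ)/def2-SVP in the gas phase wherever nothing else is named, with each barrier counted from the reactant at its lowest located minimum. The calculation finds a 52.1 kcal/mol barrier in electronic energy above the reactant at its lowest located minimum at ωB97M-V/def2-TZVP//B3LYP-D3(BJ)/def2-SVP in the gas phase. On the height of this climb, the blind forecast of 42.0 kcal/mol for the barrier in electronic energy above the reactant at its lowest located minimum at ωB97M-V/def2-TZVP//B3LYP-D3(BJ)/def2-SVP in the gas phase came out 10.1 kcal/mol too low.

Zero-point energy comes next, and here the calculation has a 48.3 kcal/mol barrier in electronic energy with zero-point energy above the reactant at its lowest located minimum at ωB97M-V/def2-TZVP//B3LYP-D3(BJ)/def2-SVP in the gas phase. The enthalpy of activation is the heat content of the saddle point minus that of the reactant, with vibrational and thermal terms included. The thermal terms bring a 49.0 kcal/mol barrier in enthalpy above the reactant at its lowest located minimum at ωB97M-V/def2-TZVP//B3LYP-D3(BJ)/def2-SVP in the gas phase. The harmonic treatment of the vibrations yields a 47.2 kcal/mol barrier in free energy (harmonic, 1 atm) above the reactant at its lowest located minimum at ωB97M-V/def2-TZVP//B3LYP-D3(BJ)/def2-SVP in the gas phase. Treating the low modes after Grimme yields a 47.5 kcal/mol barrier in free energy (low modes after Grimme, 1 atm) above the reactant at its lowest located minimum at ωB97M-V/def2-TZVP//B3LYP-D3(BJ)/def2-SVP in the gas phase. The change of standard state leaves a 47.2 kcal/mol barrier in free energy (harmonic, 1 M) above the reactant at its lowest located minimum at ωB97M-V/def2-TZVP//B3LYP-D3(BJ)/def2-SVP in the gas phase and a 47.5 kcal/mol barrier in free energy (low modes after Grimme, 1 M) above the reactant at its lowest located minimum at ωB97M-V/def2-TZVP//B3LYP-D3(BJ)/def2-SVP in the gas phase.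

A second starting point for the count gives a 52.1 kcal/mol barrier in electronic energy above the minimum at the reactant end of the path at ωB97M-V/def2-TZVP//B3LYP-D3(BJ)/def2-SVP in the gas phase.

The step shows a reaction energy of 25.6 kcal/mol in electronic energy between the separate, relaxed molecules of the two sides at ωB97M-V/def2-TZVP//B3LYP-D3(BJ)/def2-SVP in the gas phase. The blind forecast of 21.0 kcal/mol for the reaction energy in electronic energy between the separate, relaxed molecules of the two sides at ωB97M-V/def2-TZVP//B3LYP-D3(BJ)/def2-SVP in the gas phase came out 4.6 kcal/mol too low. The path has a reaction energy of 24.2 kcal/mol in electronic energy between the minima at the two ends of the path at ωB97M-V/def2-TZVP//B3LYP-D3(BJ)/def2-SVP in the gas phase. That path also has a reaction energy of 22.1 kcal/mol in electronic energy between the minima at the two ends of the path at B3LYP-D3(BJ)/def2-SVP in the gas phase.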